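The forecaster began from one drawing, `Br[C:8]([CH:4]=[CH2:2])=[CH2:1].Clc1ccc(C[CH:6]=[O:5])cc1>>Clc1ccc(C[C@@H:6]2[CH2:1][C:8](Br)=[CH:4][CH2:2][O:5]2)cc1`. The forecaster thought that an aldehyde would be a weak partner for a chain that carried no strong electron-donating group.

As drawn, from left to right, this step is a hetero-Diels-Alder reaction of a diene with a heterodienophile. Partner A is `[CH2:2]=[CH:4][C:8](=[CH2:1])Br`, which bears C1, C2, C4 and C8, and partner B is `[O:5]=[CH:6]Cc1ccc(Cl)cc1`, which bears O5 and C6.

What can be read off the structures alone? C1 must bond to C6 and C2 must bond to O5, so a six-membered ring closes through C1, C8, C4, C2, O5 and C6. The bromine stays on C8, and the chlorobenzyl group stays on C6. C8-C4 rises to a double bond. C1-C8, C4-C2 and C6-O5 each drop to a single bond.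

Three things have to be known about this step: how high the barrier stands, how long the two new bonds are at the saddle point, and where that saddle point sits along the path. The forecaster reasoned that the bromine on C8 would not activate the diene strongly. It argued that the benzyl group on C6 would do little electronically. The forecaster concluded that nothing in the drawing would ease the barrier, and it noted that no catalyst would help either.

On the lengths, the forecaster argued that carbonyl oxygen would be a poor nucleophile toward the diene terminus. It judged the carbon-oxygen bond to be the weaker one to form. C2-O5 should therefore stay noticeably longer than C1-C6, where the forecaster pictured an electrophilic carbon meeting a nucleophilic terminus. The forecaster assumed that both bonds would remain distant from their final lengths. It concluded that the transition state would be central.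

Now the test, one question at a time. Is there a stopover on the way from the two molecules to the ring? The path runs in one stage, and its saddle point carries a single imaginary frequency of 556i cm-1.

Before any height can mean something, its terms must be fixed: the setting, unless another is named: electronic energy, B3LYP-D3(BJ)/def2-TZVP//B3LYP-D3(BJ)/def2-SVP, the gas phase, with a barrier measured from the separated molecules. What lies between the two ends of the drawing? The calculation gives a reaction energy of -23.2 kcal/mol at B3LYP-D3(BJ)/def2-TZVP//B3LYP-D3(BJ)/def2-SVP in the gas phase, in electronic energy, between the separate, relaxed molecules of the two sides.

And what is the height of the saddle point made of? It can be split into the cost of bending each partner into its shape at the saddle point and the interaction between the two bent partners. The 25.5 kcal/mol of electronic energy to distort partner A, the 14.4 kcal/mol of electronic energy to distort partner B and the electronic interaction energy of -22.8 kcal/mol between them add up to the barrier of 17.1 kcal/mol in electronic energy above the separated molecules at B3LYP-D3(BJ)/def2-SVP in the gas phase.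

Does a surrounding medium matter to that height? Going from the gas phase to the SMD (solvation model based on density) continuum model of toluene at B3LYP-D3(BJ)/def2-SVP, in electronic energy, raises the barrier, counted from the separated molecules, by 1.2 kcal/mol. For the polar case, going from the gas phase to the SMD (solvation model based on density) continuum model of acetonitrile at B3LYP-D3(BJ)/def2-SVP, in electronic energy, raises the barrier, counted from the separated molecules, by 2.3 kcal/mol.

How much trust can one method carry on its own? Level after level on the same structures (the saddle point and the minima on both sides, from B3LYP-D3(BJ)/def2-SVP), the barrier in electronic energy above the separated molecules in the gas phase reads 17.1 kcal/mol at B3LYP-D3(BJ)/def2-SVP, 15.2 kcal/mol at PBE0-D3(BJ)/def2-SVP, 23.1 kcal/mol at ωB97M-V/def2-TZVP, 20.4 kcal/mol at ωB97X-D/def2-SVP and 21.0 kcal/mol at B3LYP-D3(BJ)/def2-TZVP. The blind forecast of 28.0 kcal/mol for the barrier in electronic energy above the separated molecules at B3LYP-D3(BJ)/def2-TZVP//B3LYP-D3(BJ)/def2-SVP in the gas phase lies 7.0 kcal/mol over the calculated value.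

Next come the distances, the second thing to be settled. The optimised saddle point has C1-C6 at 2.03 Å at the transition state, and the forecast of 2.05 Å for C1-C6 is 0.02 Å longer than the calculated value and counts as a hit. The carbon-oxygen contact stands with C2-O5 at 2.07 Å. The forecast of 2.30 Å for C2-O5 is 0.23 Å longer than the calculated value. The finished ring supplies the yardstick, with C1-C6 at 1.53 Å at the product end of the path and C2-O5 at 1.41 Å.

A length on its own gives only a distance, so what else can describe the saddle point? Charges are IAO charges and bond orders are Wiberg bond orders in the IAO basis, at B3LYP-D3(BJ)/def2-SVP. Which way has charge moved between the molecules by then? In the calculation, partner A has given up 0.20 e of charge at the transition state, and partner B has taken up 0.20 e of charge at the transition state. The frontier orbitals stand beside that: the gap from the HOMO of partner A to the LUMO of partner B at B3LYP-D3(BJ)/def2-SVP, 5.8 eV, is larger than the gap from the HOMO of partner B to the LUMO of partner A at B3LYP-D3(BJ)/def2-SVP, 5.4 eV.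

What about the bonds of the drawn skeleton? At the saddle point the diene chain has C8-C4 with a bond order of 1.38 at the transition state, C1-C8 with a bond order of 1.40 and C4-C2 with a bond order of 1.49. The carbonyl partner has C6-O5 with a bond order of 1.45.

How far have the new bonds come? Their orders give the direct comparison: the bond order of C2-O5 at the transition state, 0.33, is smaller than that of C1-C6, 0.47. As a share of the whole change, C1-C6 has made 48% of its change in bond order at the transition state, while C2-O5 has made 34% of its change in bond order. The motion across the saddle point adds a separate measure: C1-C6 makes up 67% of the stretching of the two forming bonds in the imaginary mode.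

One question remains, the place of this saddle point along the path. On average the two forming bonds stand at 41% of their change in bond order at the transition state. As to that place, the blind forecast that the transition state would be central holds: this is a central transition state. With the geometries unchanged, a better level, ωB97M-V/def2-TZVP, gives this step a reaction energy of -30.2 kcal/mol.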